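Which bonds have to be made and broken in `COC(=O)c1ccc(/[CH:4]=[CH:9]/[O:6][CH2:3][C:5]#[CH:8])cc1>>COC(=O)c1ccc([C@H:4]([CH:8]=[C:5]=[CH2:3])[CH:9]=[O:6])cc1`? C4-C8 has to form and O6-C3 has to break. The step drawn here, read from left to right, is a propargyl Claisen-type [3,3]-sigmatropic rearrangement to an allene.

What do you have on the left? Start at the benzene ring, which carries two substituents opposite each other: a methyl ester and the chain that begins at C4. C4 bears one hydrogen and is double-bonded to C9, and the benzene ring and O6 stand trans across that double bond. C9 also bears one hydrogen. O6 is an ether oxygen, joined to C9 on one side and to C3 on the other. C3 is a methylene carbon joined to C5. C5 is triple-bonded to C8, the terminal alkyne carbon, which bears one hydrogen.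

And on the right? The benzene ring with its methyl ester carries C4 as a stereocentre, drawn with one defined configuration. C4 has four different partners: the benzene ring, a hydrogen, C9 and C8. C9 and O6 make up an aldehyde group. C8, C5 and C3 make up the allene, with one hydrogen on C8, none on C5 and two on C3, the methylene end.

Which other bonds change as drawn? C9-O6 rises to a double bond, and C4-C9 drops to a single bond. C3-C5 rises to a double bond, and C5-C8 drops from triple to double. What ring do the reacting atoms make at the transition state? C4, C9, O6, C3, C5 and C8 form a ring of six atoms.

One set of geometries, optimised at B3LYP-D3(BJ)/def2-SVP, serves both levels; the comparison is of electronic energies in the gas phase; a reaction energy is the difference between the reactant and the product, each at its lowest located minimum. For this step the calculation gives a reaction energy of -15.8 kcal/mol at M06-2X/def2-TZVP and of -19.5 kcal/mol at ωB97M-V/def2-TZVP, a shift of -3.7 kcal/mol. Among the 197 steps counted for this class, shifts run from -3.8 kcal/mol to -2.7 kcal/mol in eight cases of ten, with a median of -3.1 kcal/mol; this step, one of those counted, lies inside that span. As to a further step of the class, the reaction energy at ωB97M-V/def2-TZVP is estimated as the one at M06-2X/def2-TZVP less 3.1 kcal/mol, allowing 0.7 kcal/mol, that span's farthest reach from its median; the margin tells how well the one level can stand in for the other in this class, not how accurate either is. Worked on this step, -15.8 kcal/mol less 3.1 kcal/mol makes -18.9 kcal/mol, where ωB97M-V/def2-TZVP gives -19.5 kcal/mol; the two values lie 0.6 kcal/mol apart, inside the margin.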